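Looking at `[H]/N=[C:3](/C(C)C)[CH2:5][C:4](=[O:1])[NH:6]C`, the forecaster thought at once of a four-centre fragmentation. The atoms involved are C3, C5, C4 and N6. Reading the drawn structures: N6 is the amide nitrogen, bonded to the carbonyl carbon C4 and to a methyl group. C4 is joined through the methylene carbon C5 to the imine carbon C3, which also carries the isopropyl group. On the product side stand `[H]/N=[C:3](\[NH:6]C)C(C)C` and `[CH2:5]=[C:4]=[O:1]`. For that to happen N6-C3 forms, C5-C3 breaks and N6-C4 breaks. No hydrogen moves in this step.

Now the forecast, for my own later reference. The forecaster reasoned that a nitrogen shift tied to a carbon-carbon cleavage through so small a ring should be thermally unfavourable. It reasoned that the imine nitrogen could take up electron density as N6 approaches, so that C3 would be a reasonable site of attack. The forecaster judged the cumulated fragment costly to make and the amide bond hard to break, so it expected a barrier above what ordinary pericyclic steps need. On geometry, the forecaster argued that the departing fragment would have to be close to finished before the amide bond lets go. From this it expected a long C5-C3 separation at the saddle point and a new N6-C3 contact that should already be substantially made, with N6 expected to keep some hold on C4. The forecaster concluded that the transition state should look like the products and would therefore come late on the path.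

On to the calculated geometry. The reacting atoms do close a ring of four atoms at the saddle point. Start with the new bond to nitrogen: the optimised saddle point has N6-C3 at 1.82 Å at the transition state, against N6-C3 at 1.38 Å at the product end of the path. For this distance, the blind forecast of 1.70 Å for N6-C3 at the transition state was 0.12 Å too short, which counts as a hit. Then the carbon-carbon bond that has to go. It starts with C5-C3 at 1.51 Å at the reactant end of the path, and the saddle point shows C5-C3 at 2.18 Å at the transition state. The forecast of 2.10 Å for C5-C3 was 0.08 Å too short, which counts as a hit. The amide bond is the third one to check: the calculation finds N6-C4 at 1.36 Å at the reactant end of the path and N6-C4 at 1.52 Å at the transition state.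

Lengths alone do not tell me how much bonding is left, which calls for bond orders. A note on definitions: the bond orders are of Wiberg's kind, in the IAO basis and the charges are IAO charges, at B3LYP-D3(BJ)/def2-SVP. At the saddle point the analysis yields an N6-C3 bond order of 0.52 at the transition state, a C5-C3 bond order of 0.36 and an N6-C4 bond order of 0.82. The two bonds of the departing fragment come with a C5-C4 bond order of 1.26 and a C4-O1 bond order of 1.72. Expressed as progress, C5-C3 has covered 64% of the way to its product bond order, and N6-C3 has covered 44% of the way to its product bond order. For the amide bond, N6-C4 has covered 33% of the way to its product bond order. As for the sequence, along the path C5-C3 changes before N6-C4, and along the path the bonds change in one stage. The charges at the cleaving bond are worth writing down as pairs. C5 carries a charge of -0.33 e on C5 at the reactant end of the path and a charge of -0.49 e on C5 at the transition state. C3 carries a charge of 0.18 e on C3 at the reactant end of the path and a charge of 0.27 e on C3 at the transition state. Averaging the progress, on average the three forming and breaking bonds stand at 47% of their change in bond order. Where the saddle point sits on the path: the blind forecast that the transition state would be late does not hold: the saddle point is central.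

Last the energies. Convention for these notes: energies are given in electronic energy at M06-2X/def2-TZVP//B3LYP-D3(BJ)/def2-SVP in the gas phase, unless something else is named, and a barrier is counted from the minimum at the reactant end of the path. The two ends of the path are separated by a 30.7 kcal/mol reaction energy in electronic energy between the minima at the two ends of the path at M06-2X/def2-TZVP//B3LYP-D3(BJ)/def2-SVP in the gas phase. To see how the climb depends on the functional I noted two other values. One is a barrier of 72.3 kcal/mol in electronic energy above the minimum at the reactant end of the path at B3LYP-D3(BJ)/def2-SVP in the gas phase. The other is a barrier of 76.3 kcal/mol in electronic energy above the minimum at the reactant end of the path at ωB97M-V/def2-TZVP//B3LYP-D3(BJ)/def2-SVP in the gas phase. The value to keep for this step is a barrier of 75.1 kcal/mol in electronic energy above the minimum at the reactant end of the path at M06-2X/def2-TZVP//B3LYP-D3(BJ)/def2-SVP in the gas phase. On that number, the blind forecast of 55.0 kcal/mol for the barrier in electronic energy above the minimum at the reactant end of the path at M06-2X/def2-TZVP//B3LYP-D3(BJ)/def2-SVP in the gas phase was 20.1 kcal/mol too low.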